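How does `C[C:2]1=[CH:8][CH2:3][N:6]=[N:1][C@H:7]1C` lose its nitrogen, and what happens to each bond on the way?

Start with what has to be made and broken. Two bonds have to break, C3-N6 and C7-N1. These are the only links between the two nitrogen atoms and the carbon skeleton. The ring has six atoms, in the order C2, C8, C3, N6, N1, C7, with a methyl group on C2 and another on C7. C3 is the ring's methylene carbon, and C7 is its stereocentre. Three carbon-carbon bonds have to change as well: C3-C8 rises to a double bond, C2-C7 rises to a double bond, and C8-C2 drops to a single bond. N1-N6, drawn double in the ring, is drawn triple in the dinitrogen `N#N`. Every pair of atoms bonded in the products is already bonded in the ring. What remains of the ring is the open chain C3, C8, C2, C7 of the diene `C=C/C(C)=C\C`.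

As drawn, from left to right, this step is a retro-Diels-Alder loss of dinitrogen from a 3,6-dihydropyridazine to a diene.

Drawing the two ends leaves two things open, and they are the things to ask of the path. Where along it does the transition state lie? And do C3-N6 and C7-N1 change together, or one after the other?

To walk the path we need two conventions. Here is the one for energies: what follows is electronic energy at B3LYP-D3(BJ)/def2-SVP in the gas phase wherever nothing else is named, with each barrier counted from the minimum at the reactant end of the path. And for the bonds, by bond order is meant the Wiberg bond order in the IAO basis, by charge the IAO charge.

Now take a place on the climb and look at the two carbon-nitrogen bonds, the ones that have to break. 26% into the stretch of the path in which the bonds change, the electronic energy at B3LYP-D3(BJ)/def2-SVP in the gas phase stands at 13.0 kcal/mol above the minimum at the reactant end of the path; C3-N6 is 1.81 Å long (bond order 0.65), C7-N1 is 1.79 Å long (0.65).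

Next, look for the top of the climb. The transition state lies at 32% of the stretch of the path in which the bonds change, and judged by how far the bond changes have come, the transition state is central. For the height of this saddle point the calculation gives a barrier in electronic energy above the minimum at the reactant end of the path at B3LYP-D3(BJ)/def2-SVP in the gas phase that comes to 13.8 kcal/mol. Beside it stands a barrier in electronic energy above the minimum at the reactant end of the path at ωB97M-V/def2-TZVP//B3LYP-D3(BJ)/def2-SVP in the gas phase that comes to 17.7 kcal/mol.

For the other question, follow each of the two breaking bonds on its own and note where it reaches the middle of its change. C3-N6 reaches half of its change at 36% of the stretch of the path in which the bonds change, and C7-N1 reaches half of its change at 38% of that stretch. Along the path C3-N6 and C7-N1 change together, and C3-N6 and C7-N1 are about equally far along at the transition state. Along the path the bonds change in one stage.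

Cross now to the far side of the saddle point, near the close of the stretch in which the bonds change. The energy is the thing to read there, along with the lengths and bond orders of the same two bonds, C3-N6 and C7-N1. 98% into the stretch of the path in which the bonds change, the electronic energy at B3LYP-D3(BJ)/def2-SVP in the gas phase stands at 15.2 kcal/mol below the minimum at the reactant end of the path; C3-N6 is 2.52 Å long (bond order 0.05), C7-N1 is 2.52 Å long (0.05). At 98% of that stretch the path is not yet at its end: the energy there lies 15.0 kcal/mol above the minimum at the product end of the path. For the whole step the calculation gives a reaction energy of -30.2 kcal/mol in electronic energy between the minima at the two ends of the path at B3LYP-D3(BJ)/def2-SVP in the gas phase.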